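Start with the bonds in `CC(C)(C)O[C@@H:1]1[C:4](=O)[CH:9]=[C:5]1C(F)(F)F>>CC(C)(C)O/[CH:1]=[C:5](\C(F)(F)F)[CH:9]=[C:4]=O`: C4-C1 breaks, C4-C9 rises to a double bond, C5-C1 rises to a double bond, and C9-C5 drops to a single bond. As a synthetic chemist I read the left side as a cyclobutenone, a four-membered ring of C1, C4, C9 and C5. C4 carries the ketone oxygen. C1 is the ring carbon next to it, and it bears one hydrogen and the tert-butoxy group. C5 bears the trifluoromethyl group, C9 bears one hydrogen, and these two share the ring's double bond. C1 is the one stereocentre as drawn, and on the right side that centre is gone, with C1 now an alkene carbon.

The right side is an open chain. Walk along it: the tert-butoxy oxygen on C1, C1 double-bonded to C5, C5 holding the trifluoromethyl group and joined by a single bond to C9, C9 double-bonded to C4, and C4 double-bonded to its oxygen. The ring has opened to a vinylketene, with C4 as the ketene carbon. Both ends of the broken C4-C1 bond end up in a double bond: C1 to C5, C4 to C9. The left side has one carbon-carbon double bond, the right side two, and the carbon-oxygen double bond on C4 is there on both sides. No hydrogen moves: C1 and C9 each keep theirs. The tert-butoxy group stays on C1 and the trifluoromethyl group stays on C5. Nothing is added or lost, so one molecule goes in and one comes out.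

Energies are electronic, at B3LYP-D3(BJ)/def2-SVP; the barrier is counted from the minimum at the reactant end of the path; each number in a solvent rests on single points at the gas-phase geometries and is set against the gas phase; 0.5 kcal/mol or less counts as about the same. The calculation gives this ring opening a barrier of 19.4 kcal/mol in the gas phase. Acetonitrile raises the barrier by 0.5 kcal/mol in the conductor-like model and raises it by 0.7 kcal/mol in SMD: the first counts as about the same as in the gas phase. Toluene raises the barrier by 0.3 kcal/mol in the conductor-like model and raises it by 0.5 kcal/mol in SMD: both count as about the same as in the gas phase. Acetonitrile and toluene leave the barrier about where the other does, 0.2 kcal/mol apart, both in the conductor-like model. By charge is meant the IAO charge. The labelled atoms are the ring carbons C1, C4, C9 and C5 of the reactant as drawn, and the bonds that change at them are C4-C1, C4-C9, C5-C1 and C9-C5. The labelled atoms bear about as much charge, whatever its sign, at the transition state as at the reactant end of the path. Take 100 steps computed alike whose labelled atoms bear about as much charge, signs aside, at the transition state: acetonitrile in the conductor-like model lowers the barrier in 51 of them, leaves it about the same in 33 and raises it in 16; this step is among the 33 with about the same barrier; in SMD acetonitrile raises this step's barrier.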